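Which bonds have to be made and broken in `COc1ccc([C:6](=O)[O:1]/[CH:8]=[CH:2]\[CH:7]=[N:3]\C)cc1>>COc1ccc([C:6](=O)[N:3](C)/[CH:7]=[CH:2]\[CH:8]=[O:1])cc1`? N3-C6 has to form, and O1-C6 has to break. What do you have at the left end? The reactant, `C/[N:3]=[CH:7]/[CH:2]=[CH:8]\[O:1][C:6](=O)c1ccc(OC)cc1`, is an ester: C6 is the carbonyl carbon of a benzoyl unit, and O1 is its single-bonded oxygen, which carries a carbon chain. What stands at the right end? The product, `COc1ccc([C:6](=O)[N:3](C)/[CH:7]=[CH:2]\[CH:8]=[O:1])cc1`, is an amide of the same acid, with C6 now bonded to N3, and its chain ends in an aldehyde group at C8. The step drawn here, read from left to right, is a 1,5-shift of an acyl group from oxygen to nitrogen.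

Now walk along the chain and count. From O1 you go to C8, then C2, then C7, and you reach N3 as the fifth atom. In the reactant, C8 and C2 share a double bond, drawn cis, and C7 and N3 share a second double bond, the imine. What has to happen to this chain? Each of its bonds changes its drawn order. C8-O1 rises to a double bond, and that gives the aldehyde group. C2-C8 drops to a single bond. C7-C2 rises to a double bond. N3-C7 drops to a single bond. The double bonds have shifted along the chain, so the product still carries a cis double bond, now between C2 and C7, with N3 on C7 and the aldehyde carbon C8 on C2.

What sits on the reacting atoms? C6 carries the carbonyl oxygen and a benzene ring, and that ring bears a methoxy group para to C6. N3 carries a methyl group in both structures. In the reactant its one other neighbour is C7; in the product it is bonded to C6, C7 and the methyl carbon, which makes it an amide nitrogen. C8, C2 and C7 each carry one hydrogen beside their chain neighbours. O1 ends up as the aldehyde oxygen, bonded to C8 alone. The methoxyphenyl part travels with C6 and stays as drawn.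

Counted from the minimum at the reactant end of the path, the energies are electronic, at B3LYP-D3(BJ)/def2-SVP in the gas phase; how far a bond has come is measured by the share made of its change in Wiberg bond order from end to end of the path. The step has a barrier of 9.1 kcal/mol and a reaction energy of -5.5 kcal/mol. The saddle point has N3-C6 at 1.83 Å (bond order 0.48) and O1-C6 at 1.56 Å (bond order 0.67). On the mean the two forming and breaking bonds have come 39% of their way at the saddle point; the 35 steps of its class computed alike show a median of 37%, eight of ten between 31% and 41%: this step lies inside that span. Up to a reaction energy of -6.4 kcal/mol, their median, these steps make up the more downhill half, with saddle points at a median of 35%; the other half at 37%: in this class the bonds have come less far at the saddle points of the more downhill steps; this step is of the less downhill half. Beside two other classes computed alike, from the most downhill on, each with its median reaction energy and the median of how far the bonds have come at its saddle points: a diimide reduction of an alkyne, 76 steps: -89.2 kcal/mol, 16%; an uncatalysed four-centre hydrosilylation of carbon dioxide, 44 steps: -12.1 kcal/mol, 49%; this step's class, 35 steps: -6.4 kcal/mol, 37%. In this step's class the bonds have come within 6 points of the class's median in eight of ten or more of the steps: so much to allow for on a next step of the class; less far the more downhill that next step is.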